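Notes to self on the exchange step `C[N:9](O)[C:7](O)(O)[CH:8](N)[OH:2]>>C[N:9](O)[CH:8](N)[C:7](O)(O)[OH:2]`. What the forecaster could see: the two drawn structures, the four bonds that change, and the method that the answer was to be judged by. What it could not see: any computed energy, length, bond order or charge.

Reading the drawing: in the reactant `C[N:9](O)[C:7](O)(O)[CH:8](N)[OH:2]`, C7 carries two hydroxyl groups and N9, and N9 itself carries a methyl group and a hydroxyl group. The neighbouring carbon C8 carries an amino group, a hydrogen and the hydroxyl oxygen O2. In the product `C[N:9](O)[CH:8](N)[C:7](O)(O)[OH:2]`, N9 and O2 have changed places. C7-N9 breaks and C8-N9 forms. C8-O2 breaks and C7-O2 forms. The reacting atoms C7, C8, O2 and N9 make up a ring of four atoms at the transition state.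

Now the forecast, kept short. The forecaster pictured both migrating atoms bridging the bond between C7 and C8 at the same moment. It reasoned that such a double migration should be costly. The forecaster thought the lone pairs on the migrating nitrogen and oxygen would turn the bridges into real three-centre bridges, and it reasoned that this should take something off the cost. It thought the hydroxyl groups on C7 and the amino group on C8 could support partial positive charge on these carbons. Even so, the forecaster expected the barrier to stay very high. On the position, the forecaster judged the two sides of the equation to lie close in energy, so it expected a roughly symmetric saddle point, that is, a central one. For the two changing bonds at C8 it expected stretched and roughly alike lengths, and it reasoned that the forming bond to nitrogen should be slightly the longer one since nitrogen is the larger atom.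

On to the calculation, geometry to begin with. I start at C8 with the bond to nitrogen. The optimised saddle point has C8-N9 measuring 2.53 Å at the transition state, and for reference the finished bond is C8-N9 measuring 1.47 Å at the product end of the path. On that distance, the blind forecast of 2.05 Å for C8-N9 at the transition state was 0.48 Å too short. The partner bond on the other carbon is C7-N9 measuring 2.58 Å, coming from C7-N9 measuring 1.48 Å at the reactant end of the path.

Next the oxygen. In the reactant minimum the calculation finds C8-O2 measuring 1.39 Å, and at the top of the path there is C8-O2 measuring 1.86 Å at the transition state. The forecast of 1.95 Å for C8-O2 was 0.09 Å too long, which counts as a hit. For the two bonds to O2 side by side, C7-O2 at the transition state, 1.84 Å, and C8-O2, 1.86 Å, are about the same.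

How far has each bond come? A convention is needed here: bond orders are Wiberg bond orders in the IAO basis and charges are IAO charges, at B3LYP-D3(BJ)/def2-SVP. For the two breaking bonds, C7-N9 stands at 92% of its change in bond order at the transition state, and C8-O2 stands at 60% of its change in bond order. For the two forming bonds, C7-O2 stands at 39% of its change in bond order, and C8-N9 stands at 10% of its change in bond order. The nitrogen bears a charge of -0.13 e on N9 at the reactant end of the path and a charge of -0.44 e on N9 at the transition state. Over the whole set, on average the four forming and breaking bonds stand at 50% of their change in bond order. As to where the saddle point sits, the blind forecast that the transition state would be central holds: the saddle point is central.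

Last the energy, again with its convention up front: energies are given in electronic energy at ωB97M-V/def2-TZVP//B3LYP-D3(BJ)/def2-SVP in the gas phase, unless something else is named, and a barrier is counted from the minimum at the reactant end of the path. The end points are separated by a -4.6 kcal/mol reaction energy in electronic energy between the minima at the two ends of the path at ωB97M-V/def2-TZVP//B3LYP-D3(BJ)/def2-SVP in the gas phase. The climb to the four-membered saddle point comes out as an 87.8 kcal/mol barrier in electronic energy above the minimum at the reactant end of the path at ωB97M-V/def2-TZVP//B3LYP-D3(BJ)/def2-SVP in the gas phase. For my calibration on this number: the blind forecast of 48.0 kcal/mol for the barrier in electronic energy above the minimum at the reactant end of the path at ωB97M-V/def2-TZVP//B3LYP-D3(BJ)/def2-SVP in the gas phase was 39.8 kcal/mol too low.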